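`Fc1ccc(-c2cn[c:7]([N:1]=[N+:9]=[N-:8])[n:5]c2)cc1`

An azide group on C7 and the ring nitrogen N5 stand side by side in the step `Fc1ccc(-c2cn[c:7]([N:1]=[N+:9]=[N-:8])[n:5]c2)cc1>>Fc1ccc(-c2cn[c:7]3[n:1][n:9][n:8][n:5]3c2)cc1`. As drawn, from left to right, this step is an azide-tetrazole ring closure. The reactant is a pyrimidine ring with two substituents. C7 lies between two ring nitrogens, N5 and an unlabelled one, and carries no hydrogen; its one substituent is the azide group, a chain of three nitrogens. In that chain, N1 is joined to C7, N9 is the middle atom with a formal positive charge, and N8 is the end atom with a formal negative charge. The ring carbon para to C7 bears a para-fluorophenyl group. N5 has two neighbours in the reactant, C7 and a ring carbon that bears hydrogen. The product is an isomer of the reactant, a fused bicycle with no formal charges. Its six-membered ring and its five-membered ring share one edge, and the five-membered ring consists of one carbon and four nitrogens. Its atoms, going round it, are C7, N1, N9, N8 and N5, and the shared edge runs between C7 and N5. The one new bond is N5-N8, which joins the end of the azide chain to the ring nitrogen. N5 has three bonded neighbours in the product and N8 has two. No bond breaks in the drawing. C7-N1, drawn single in the reactant, gains double-bond character in the product. The geometries come from B3LYP-D3(BJ)/def2-SVP and stay the same at both levels; all energies are electronic energies in the gas phase; by reaction energy is meant the difference between the reactant and the product, each at its lowest located minimum. The reaction energy of this step is 6.3 kcal/mol at B3LYP-D3(BJ)/def2-SVP, 1.0 kcal/mol at ωB97M-V/def2-TZVP: a shift of -5.3 kcal/mol. For this class (401 counted steps), the shift has its median at -5.7 kcal/mol; -6.2 kcal/mol to -5.1 kcal/mol holds eight of ten; among those counted, this step lies inside that span. As to a further step of the class, the class's rule gives its reaction energy at ωB97M-V/def2-TZVP as the one at B3LYP-D3(BJ)/def2-SVP less 5.7 kcal/mol, with a margin of 0.6 kcal/mol (how far the span above reaches from its median); the margin is on the shift between the two levels alone, not on how accurate either level is. Worked on this step, 6.3 kcal/mol less 5.7 kcal/mol makes 0.6 kcal/mol, against 1.0 kcal/mol at ωB97M-V/def2-TZVP; 0.4 kcal/mol apart, inside the margin.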